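For `N#C[C:10]#[N+:1][N-:8][C:9]1=[C:2]([CH3:6])CCC1>>N#C/[CH:10]=[N:1]/[N:8]=[C:9]1/CCC[C:2]1=[CH2:6]`, the bonds to be made and broken are H6-C10 and H6-C6; what are the two molecules, and what barrier does the step carry?

The step drawn here, read from left to right, is a [1,6] shift of hydrogen from a methyl group, cis to the dipole on the far carbon of the vinyl group, to the nitrile carbon of an N-vinyl nitrile imine, giving an azine. This shift is one of two rival steps of this nitrile imine, and this calculation does not show it to beat the other, ring closure to a 4H-pyrazole.

The reactant is built on a five-membered carbon ring with a double bond between C2 and C9. C2 carries the methyl carbon C6, which bears H6 and two further hydrogens. C9 carries N8, the atom with the formal negative charge, and N8 is joined to N1, the atom with the formal positive charge. N1 is triply bonded to C10, and C10 bears a cyano group and no hydrogen. In the product the former H6 is bonded to C10, and both formal charges are gone. C6-C2 rises to a double bond, which leaves C6 as a methylene end outside the ring. C2-C9 drops to a single bond. C9-N8 rises to a double bond. N1-C10, triple in the reactant, is double in the product.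

One level serves throughout, B3LYP-D3(BJ)/def2-SVP, and the energies are electronic; the zero of every barrier is the reactant at its lowest located minimum; no structure was relaxed in a solvent model: each such model acts on the gas-phase geometries as they are. The barrier of this step is 28.7 kcal/mol in the gas phase, 27.1 kcal/mol in a conductor-like polarizable continuum model of acetonitrile: the change of medium shifts the barrier by -1.6 kcal/mol. Among the steps counted for the class, 99 in all, a median shift of -0.7 kcal/mol is found, and a span of -1.1 kcal/mol to -0.3 kcal/mol for eight of ten; this step belongs to those counted and lies below that span. Turning to a further step of this class, the class's rule gives that step's barrier in the conductor-like model of acetonitrile as the one in the gas phase less 0.7 kcal/mol, plus or minus 0.4 kcal/mol, the span's greatest distance from the median; the margin is on the shift alone, not on how true the continuum model is; more than half of the median shift is margin here (0.4 kcal/mol of 0.7 kcal/mol): the direction carries to a further step, the size much less so. Worked through for this step, 28.7 kcal/mol less 0.7 kcal/mol equals 28.0 kcal/mol; computed in the conductor-like model of acetonitrile, the barrier is 27.1 kcal/mol, a distance of 0.9 kcal/mol, outside the margin; the barrier in the gas phase, left as it is, lies 1.6 kcal/mol from the value computed in the conductor-like model of acetonitrile.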